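Bonds made and broken are named here by the atom labels of the reaction as drawn, `Clc1ccccc1[C@H:6]([CH:1]=[CH2:9])[O:2][C:3](C(Cl)(Cl)Cl)=[NH:8]>>Clc1ccccc1/[CH:6]=[CH:1]/[CH2:9][NH:8][C:3](C(Cl)(Cl)Cl)=[O:2]`. N8-C9 is the one new bond, and O2-C6 is the one bond that is lost. As drawn, from left to right, this step is a [3,3]-sigmatropic rearrangement of an allylic imidate to an amide (the Overman type).

The reactant, `[CH2:9]=[CH:1][C@H:6]([O:2][C:3](=[NH:8])C(Cl)(Cl)Cl)c1ccccc1Cl`, is built around C6, a stereocentre as drawn. C6 carries one hydrogen, a benzene ring, the oxygen O2 and a vinyl group made of C1 and C9, with C9 as its terminal methylene. The benzene ring bears a chlorine on the ring carbon next to the one attached to C6. O2 links C6 to C3, and C3 carries a trichloromethyl group and a double bond to N8, which bears one hydrogen.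

The product, `[O:2]=[C:3]([NH:8][CH2:9]/[CH:1]=[CH:6]/c1ccccc1Cl)C(Cl)(Cl)Cl`, is an isomer of the reactant. The three-carbon chain of C6, C1 and C9 stays intact, and its attachment moves from one end to the other: O2 on C6 in the reactant, N8 on C9 in the product. The unit of O2, C3 and N8 stays intact too, with C3 as its centre. Four bonds keep their atoms and change order: C3-O2 rises to a double bond, N8-C3 drops to a single bond, C6-C1 rises to a double bond, and C1-C9 drops to a single bond.

In the product, C3 is a carbonyl carbon that still carries the trichloromethyl group, and N8 still bears one hydrogen. C9 is a methylene between N8 and C1. C6 is an alkene carbon with one hydrogen and the chlorine-bearing benzene ring, and the stereocentre of the reactant is absent. The double bond between C6 and C1 is drawn trans, with the benzene ring and C9 on opposite sides.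

Of the six reacting atoms, C3 and C6 alone carry a group other than hydrogen: the trichloromethyl group on C3 and the benzene ring on C6. At the saddle point the reacting atoms N8, C3, O2, C6, C1 and C9 form a ring of six atoms, a chair.

Counted from the minimum at the reactant end of the path, the energies are electronic, at B3LYP-D3(BJ)/def2-SVP in the gas phase; how far a bond has come is measured by the share made of its change in Wiberg bond order from end to end of the path. The barrier comes to 24.3 kcal/mol, the reaction energy to -25.2 kcal/mol. At the saddle point N8-C9 measures 2.38 Å (bond order 0.20) and O2-C6 measures 2.01 Å (bond order 0.34). There the two forming and breaking bonds have come 41% of their way on the mean; in its class, 127 steps computed alike, the median is 45% and eight of ten lie between 41% and 47%: this step lies at the lower edge of that span, within a point of its end. Of these steps the half with a reaction energy of -20.0 kcal/mol or under has its saddle points at a median of 44%, the other half at 46%: 2 points apart, the more downhill half the less far along, but step by step the tie is weak (a correlation of +0.46 between reaction energy and progress; under +0.50): in this class the two halves do not part clearly; this step is of the more downhill half. Beside two other classes computed alike, from the most downhill on, each with its median reaction energy and the median of how far the bonds have come at its saddle points: 1,479 steps of the kind a 1,3-dipolar cycloaddition of a nitrile oxide to an alkene: -34.6 kcal/mol, 26%; this step's own class, 127 steps: -20.0 kcal/mol, 45%; 192 steps of the kind a 1,5-shift of an acyl group between the two oxygens of an enol ester of a 1,3-dicarbonyl compound: +0.3 kcal/mol, 50%. Of every 100 steps of this step's class 0 have the bond in N8-C9's place further along at the saddle point, 94 the one in O2-C6's place, and in 6 the two are level or no call can be made; in this step O2-C6 is the further along. In this step's class the bonds have come within 4 points of the class's median in eight of ten or more of the steps: so much to allow for on a next step of the class. With the geometries unchanged, a better level, ωB97M-V/def2-TZVP, gives this step a barrier of 32.1 kcal/mol and a reaction energy of -20.0 kcal/mol. At ωB97M-V/def2-TZVP the median reaction energy for this step's class would be about -17 kcal/mol in place of -20.0 kcal/mol. At ωB97M-V/def2-TZVP the median reaction energy for the 1,3-dipolar cycloaddition of a nitrile oxide to an alkene would be about -45 kcal/mol in place of -34.6 kcal/mol.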